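The structures already say much about where this step can go. In `COC(=O)c1ccc(/[CH:5]=[S+:2]/[O-:3])cc1`, C5 carries one hydrogen and a benzene ring with an ester group at the opposite ring position, and C5 is doubly bonded to S2, which carries O3. In `CC(=O)[C:8]#[CH:1]`, C1 is the alkyne end with its hydrogen, and C8 carries the acetyl group. The step as drawn is `COC(=O)c1ccc(/[CH:5]=[S+:2]/[O-:3])cc1.CC(=O)[C:8]#[CH:1]>>COC(=O)c1ccc([C@H:5]2[S:2][O:3][C:8](C(C)=O)=[CH:1]2)cc1`.

The step drawn here, read from left to right, is a 1,3-dipolar cycloaddition of a sulfine (a thiocarbonyl oxide) to an alkyne.

Two bonds form, C5-C1 and O3-C8. C5-S2 drops to a single bond, and C1-C8 drops to a double bond. The five-membered ring of the product runs through C5, S2, O3, C8 and C1.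

From the structures one would expect the acetyl group on C8 to make the alkyne a good partner for the sulfine. The forecaster reasoned that this group would lower the empty orbital of the alkyne. It thought that the ester on the ring would lower the filled orbital of the sulfine slightly and work against the interaction. The forecaster argued that the ring should still help at C5 through conjugation in the transition state. The forecaster inferred a height for the barrier from these effects.

The forecaster reasoned that the step would trade an alkyne pi bond and the weak sulfur-oxygen dipole for a new carbon-carbon and a new carbon-oxygen sigma bond. It expected the remaining ring double bond to be conjugated with the acetyl group. It reasoned that the sulfine should be a high-energy dipole and that the product would relieve its charge separation. The forecaster concluded that the step would run downhill from the separated molecules.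

The height of the climb comes next, and energies are given in electronic energy at ωB97M-V/def2-TZVP//B3LYP-D3(BJ)/def2-SVP in the gas phase, unless something else is named, and a barrier is counted from the separated molecules. For this saddle point the calculation gives a 15.5 kcal/mol barrier in electronic energy above the separated molecules at ωB97M-V/def2-TZVP//B3LYP-D3(BJ)/def2-SVP in the gas phase. The blind forecast of 14.0 kcal/mol for the barrier in electronic energy above the separated molecules at ωB97M-V/def2-TZVP//B3LYP-D3(BJ)/def2-SVP in the gas phase came out 1.5 kcal/mol too low, which counts as a hit.

One saddle point carries several such numbers. On the geometries optimised at B3LYP-D3(BJ)/def2-SVP, the saddle point's and those of the minima on both sides, the barrier in electronic energy above the separated molecules in the gas phase comes to 5.9 kcal/mol at B3LYP-D3(BJ)/def2-SVP, 10.8 kcal/mol at M06-2X/6-311+G(d,p), 11.5 kcal/mol at PBE0-D3(BJ)/def2-TZVP, 10.3 kcal/mol at ωB97X-D/def2-SVP and 15.5 kcal/mol at ωB97M-V/def2-TZVP. Set against the level of the geometry, in electronic energy in the gas phase, the change from B3LYP-D3(BJ)/def2-SVP to M06-2X/6-311+G(d,p)//B3LYP-D3(BJ)/def2-SVP raises the barrier, counted from the separated molecules, by 4.9 kcal/mol. A second comparison concerns the same saddle point: in electronic energy in the gas phase, the change from B3LYP-D3(BJ)/def2-SVP to PBE0-D3(BJ)/def2-TZVP//B3LYP-D3(BJ)/def2-SVP raises the barrier, counted from the separated molecules, by 5.6 kcal/mol. In a third comparison, in electronic energy in the gas phase, the change from B3LYP-D3(BJ)/def2-SVP to ωB97X-D/def2-SVP//B3LYP-D3(BJ)/def2-SVP raises the barrier, counted from the separated molecules, by 4.4 kcal/mol.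

The medium comes last. For this step, going from the gas phase to a conductor-like polarizable continuum model of acetonitrile at B3LYP-D3(BJ)/def2-SVP, in electronic energy, raises the barrier, counted from the separated molecules, by 2.6 kcal/mol, and going from the gas phase to the SMD (solvation model based on density) continuum model of acetonitrile at B3LYP-D3(BJ)/def2-SVP, in electronic energy, raises the barrier, counted from the separated molecules, by 1.9 kcal/mol. With the other pair of continuum models, going from the gas phase to a conductor-like polarizable continuum model of toluene at B3LYP-D3(BJ)/def2-SVP, in electronic energy, raises the barrier, counted from the separated molecules, by 1.5 kcal/mol, and going from the gas phase to the SMD (solvation model based on density) continuum model of toluene at B3LYP-D3(BJ)/def2-SVP, in electronic energy, raises the barrier, counted from the separated molecules, by 1.2 kcal/mol.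

There remains the place where the step leads. The path shows a -50.7 kcal/mol reaction energy in electronic energy between the minima at the two ends of the path at ωB97M-V/def2-TZVP//B3LYP-D3(BJ)/def2-SVP in the gas phase. Its geometry level has a -58.5 kcal/mol reaction energy in electronic energy between the minima at the two ends of the path at B3LYP-D3(BJ)/def2-SVP in the gas phase. The step carries a -55.7 kcal/mol reaction energy in electronic energy between the separate, relaxed molecules of the two sides at ωB97M-V/def2-TZVP//B3LYP-D3(BJ)/def2-SVP in the gas phase. The blind forecast of -40.0 kcal/mol for the reaction energy in electronic energy between the separate, relaxed molecules of the two sides at ωB97M-V/def2-TZVP//B3LYP-D3(BJ)/def2-SVP in the gas phase came out 15.7 kcal/mol too high.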